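In `CC[N-:5]/[N+:3](C)=[N:8]/C.C1[CH:7]=[CH:9]1>>CC[N:5]1[N:3](C)[N:8](C)[C@@H:7]2C[C@H:9]12` the bonds to make are N8-C7 and N5-C9, and no bond has to be broken outright. The step drawn here, read from left to right, is a 1,3-dipolar cycloaddition of an azimine to an alkene. The azimine is a chain of three nitrogens: N5 carries an ethyl group and the negative formal charge, the middle atom N3 carries a methyl group and the positive formal charge, and N8 carries a methyl group and is drawn double to N3. The alkene is cyclopropene, a three-membered ring of C7, C9 and one methylene carbon, with the double bond between C7 and C9. N8-N3 drops to a single bond, and C7-C9 drops to a single bond. Both formal charges are gone in the product, where each nitrogen has three single bonds. That product is bicyclic: a five-membered ring of N5, N3, N8, C7 and C9, with the methylene carbon joined to both C7 and C9 in a three-membered ring on the shared edge. C7 and C9 are stereocentres there, each bearing one hydrogen. Barriers are heights above the separated molecules; the level is B3LYP-D3(BJ)/def2-SVP throughout, and the kind of energy is electronic; nothing was optimised in a solvent model: the gas-phase geometries are kept, and the energy in such a model is computed on them as they are. For this step the calculation gives a barrier of 9.6 kcal/mol in a conductor-like polarizable continuum model of acetonitrile and of 9.3 kcal/mol in the SMD (solvation model based on density) continuum model of acetonitrile; that makes a shift of -0.3 kcal/mol. With 224 steps of this class counted, the same change of model shifts the barrier by -0.7 kcal/mol in the median, and by -1.2 kcal/mol to -0.3 kcal/mol in eight of ten; this step is one of the counted; it lies at the upper edge of that span. If a further step of this class is in question, the barrier in the SMD model of acetonitrile is estimated as the one in the conductor-like model of acetonitrile less 0.7 kcal/mol; that estimate has a margin of 0.5 kcal/mol, the span's greatest distance from the median; such a margin leaves each model's own error aside; the margin of this class is larger than half of its median shift (0.5 kcal/mol against 0.7 kcal/mol): in eight of ten counted steps the barrier shifts the same way, by -1.2 kcal/mol at one end and -0.3 kcal/mol at the other. Taking this step as the case, 9.6 kcal/mol less 0.7 kcal/mol is 8.9 kcal/mol, while the SMD model of acetonitrile gives 9.3 kcal/mol; the two lie 0.4 kcal/mol apart, inside the margin; the barrier in the conductor-like model of acetonitrile, left as it is, lies 0.3 kcal/mol from the value computed in the SMD model of acetonitrile: nearer than the rule's estimate.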